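Read from the drawing, `[CH:1]#[N+:8][S-:5].CO[C@H](C)[CH:3]=[O:6]>>CO[C@H](C)[C@H:3]1[CH:1]=[N:8][S:5][O:6]1` brings two molecules together. Partner A is `[CH:1]#[N+:8][S-:5]`, which bears C1, S5 and N8, and partner B is `CO[C@H](C)[CH:3]=[O:6]`, which bears C3 and O6. C1 carries one hydrogen and is triply bonded to N8, which bears the formal positive charge; S5, with the formal negative charge, is the terminal atom on N8. C3 is a carbonyl carbon with one hydrogen, O6 is its oxygen, and next to C3 stands a stereogenic carbon bearing a methoxy group and a methyl group. The step drawn here, read from left to right, is a 1,3-dipolar cycloaddition of a nitrile sulfide to a carbonyl group. This way round is computed here as a rival to the other one; whether partners of these two kinds take it in an experiment is not said here.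

The new bonds are C1-C3 and S5-O6. C3-O6 drops to a single bond, and C1-N8 is drawn double in the product. The product `CO[C@H](C)[C@H]1C=NSO1` is a five-membered ring. How far has each new bond come at the transition state, where does that point lie between the two ends of the path, and which partner gives up charge?

The optimised saddle point has C1-C3 at 1.95 Å and S5-O6 at 2.55 Å at the transition state. The product end has a C1-C3 distance of 1.52 Å at the product end of the path and an S5-O6 distance of 1.73 Å. For the electronic picture, charges are IAO charges and bond orders are Wiberg bond orders in the IAO basis, at B3LYP-D3(BJ)/def2-SVP. C1-C3 stands at 45% of its change in bond order at the transition state, and S5-O6 stands at 30% of its change in bond order. The two forming bonds have made 38% of their change in bond order on average, and the saddle point is early. The path has a single stage.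

As for the flow of electrons, partner A has given up 0.20 e of charge at the transition state, and partner B has taken up 0.20 e of charge at the transition state. Beside that charge flow, the gap from the HOMO of partner A to the LUMO of partner B at B3LYP-D3(BJ)/def2-SVP, 5.3 eV, is smaller than the gap from the HOMO of partner B to the LUMO of partner A at B3LYP-D3(BJ)/def2-SVP, 6.4 eV.

What does it cost to bend each partner into its shape at the saddle point, and how high is the barrier? Energies are given in free energy (harmonic, 1 M) at ωB97X-D/def2-TZVP//B3LYP-D3(BJ)/def2-SVP in the gas phase, unless something else is named, and a barrier is counted from the complex of the two partners. In the calculation, the electronic distortion energy of partner B at B3LYP-D3(BJ)/def2-SVP in the gas phase, 10.2 kcal/mol, is smaller than that of partner A, 17.9 kcal/mol. Set against that cost stands an electronic interaction energy of -19.8 kcal/mol between the two distorted partners at the transition state at B3LYP-D3(BJ)/def2-SVP in the gas phase. For the step as a whole, the calculation arrives at a barrier of 25.4 kcal/mol in free energy (harmonic, 1 M) above the complex of the two partners at ωB97X-D/def2-TZVP//B3LYP-D3(BJ)/def2-SVP in the gas phase. Where does the step end? The path closes with a reaction energy in free energy (harmonic, 1 M) between the minima at the two ends of the path at ωB97X-D/def2-TZVP//B3LYP-D3(BJ)/def2-SVP in the gas phase that comes to -12.7 kcal/mol.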